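On the azide side of `C[N:1]=[N+:6]=[N-:8].FC(F)(F)[C:2]#[N:4]>>C[n:1]1[n:6][n:8][n:4][c:2]1C(F)(F)F`, a methyl group sits on N1, one end of the three-nitrogen chain N1, N6, N8, and the other end, N8, carries no group at all. On the other side, a trifluoromethyl group sits on C2, the carbon of the cyano group, and N4 at the end of that group carries nothing. As drawn, from left to right, this step is a 1,3-dipolar cycloaddition of an organic azide to a cyano group. Methyl azide is a neutral molecule drawn with two formal charges: plus on the middle nitrogen N6, minus on N8. N1 is joined to N6 by a double bond, and N6 to N8 by another. In trifluoroacetonitrile, C2 and N4 share a triple bond. Two bonds form: N1-C2 joins the methyl-bearing nitrogen to the cyano carbon, and N8-N4 joins the bare end of the azide to the cyano nitrogen. The formal charges on N6 and N8 are gone from the product, and C2-N4 is no longer drawn as a triple bond. What is new in the product is a five-membered ring of four nitrogens and one carbon, with the methyl group now on ring atom N1 and the trifluoromethyl group on ring atom C2. Gas phase, electronic energies, barriers from the separated molecules; the geometries come from B3LYP-D3(BJ)/def2-SVP. This step's barrier reads 12.3 kcal/mol at B3LYP-D3(BJ)/def2-SVP and 17.4 kcal/mol at B3LYP-D3(BJ)/def2-TZVP, a move by +5.1 kcal/mol. In its class the 31 steps computed alike have a median move of +5.4 kcal/mol; between +4.5 kcal/mol and +7.5 kcal/mol fall eight of ten moves: this step lies inside that span. The B3LYP-D3(BJ)/def2-TZVP barrier of a next step computed alike is estimated from its B3LYP-D3(BJ)/def2-SVP barrier by adding the class's median, and 2.1 kcal/mol is the allowance: eight of ten or more of the steps counted came within the allowance. Left as they are, this step's two barriers are 5.1 kcal/mol apart; the class's median added gives a sum of 17.7 kcal/mol, 0.3 kcal/mol away: within the allowance. This step belongs to the 31 steps counted.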